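`C[N-:1][N+:5]#[C:4]C(F)(F)F.CCC[C:7]#[N:6]`

The bonds to be made are C4-N6 and N1-C7, in the reaction `C[N-:1][N+:5]#[C:4]C(F)(F)F.CCC[C:7]#[N:6]>>CCC[c:7]1[n:1](C)[n:5][c:4](C(F)(F)F)[n:6]1`. The step drawn here, read from left to right, is a 1,3-dipolar cycloaddition of a nitrile imine to a cyano group. In the nitrile imine, N1 carries a methyl group and the formal negative charge, and it is singly bonded to N5, which carries the formal positive charge. N5 is triple-bonded to C4, and C4 bears a trifluoromethyl group. The partner is a nitrile: C7 carries an unbranched propyl chain and is triple-bonded to the terminal atom N6. N1 and C4 are the two ends of the nitrile imine, and C7 and N6 are the two ends of the cyano group. The drawing has no bond to break outright. C4-N5 and N6-C7 are triple in the reactants and stand in the product as bonds of a five-membered ring of three nitrogens and two carbons, in the ring order N1, N5, C4, N6, C7. The product is drawn neutral, with N1 bonded to N5, C7 and its methyl group. The level is B3LYP-D3(BJ)/def2-SVP throughout, and the kind of energy is electronic; the geometries are those optimised in the gas phase, and a solvent model enters by single-point energies on them; each barrier stands above the separated molecules. This step's barrier is 4.7 kcal/mol in the gas phase and 6.9 kcal/mol in a conductor-like polarizable continuum model of toluene; that makes a shift of +2.2 kcal/mol. Across the 48 steps counted in this class, the same change of medium shifts the barrier by +2.1 kcal/mol in the median, and by +1.2 kcal/mol to +2.6 kcal/mol in eight of ten; this step is one of the counted; it lies within that span. For a further step that belongs to this class, the estimate of the barrier in the conductor-like model of toluene is the value in the gas phase plus 2.1 kcal/mol, in most cases within 0.9 kcal/mol (so far does the span reach from its median); such a margin leaves the continuum model's own error aside. Carried out on this step, the rule gives 4.7 kcal/mol plus 2.1 kcal/mol, that is 6.8 kcal/mol, beside 6.9 kcal/mol computed in the conductor-like model of toluene, a distance of 0.1 kcal/mol, inside the margin; had nothing been added, 2.2 kcal/mol would lie between the two.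

How often such an estimate holds was counted on some computed cases of the class; for further cases it may hold less often.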